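What happens to the barrier of this boron step when the level of theory changes?

Let us begin with the drawing: `F[B:2](F)[CH2:4]/[CH:6]=[CH:7]/C1CCC1>>F[B:2](F)[C@H:7](C1CCC1)[CH:6]=[CH2:4]`. On the left, B2 carries two fluorine atoms and is bonded to the methylene carbon C4. C4 is joined to C6, C6 is double-bonded to C7, and C7 carries a four-membered carbon ring. On the right, B2 stands on C7, next to that same ring, and C4 is the methylene end of the double bond to C6. C7 now bears boron, the ring, C6 and one hydrogen. Reading across, B2-C7 forms and B2-C4 breaks. C4-C6 rises to a double bond, and C6-C7 drops to a single bond.

The step drawn here, read from left to right, is a 1,3-borotropic shift of an allylboron compound.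

The saddle point and the minima on both sides were optimised at B3LYP-D3(BJ)/def2-SVP, and that is the geometry's own level. Every other level here is a single point on those same geometries. So two questions are open. How high is the barrier at the geometry's own level? And what does each of the other levels do to it?

For the energies, what follows is electronic energy at B3LYP-D3(BJ)/def2-SVP in the gas phase, with each barrier counted from the minimum at the reactant end of the path, wherever nothing else is named.

Take the shifts in turn, beginning with the neighbour that shares the basis set: in electronic energy in the gas phase, the change from B3LYP-D3(BJ)/def2-SVP to B3LYP/def2-SVP//B3LYP-D3(BJ)/def2-SVP moves the barrier, counted from the minimum at the reactant end of the path, by 0.9 kcal/mol: the two values count as about the same. Then one basis set is exchanged for another: in electronic energy in the gas phase, the change from B3LYP-D3(BJ)/def2-SVP to B3LYP-D3(BJ)/6-31G(d)//B3LYP-D3(BJ)/def2-SVP raises the barrier, counted from the minimum at the reactant end of the path, by 1.4 kcal/mol. A second functional comes next, with a different basis set as well: in electronic energy in the gas phase, the change from B3LYP-D3(BJ)/def2-SVP to PBE0-D3(BJ)/def2-TZVP//B3LYP-D3(BJ)/def2-SVP lowers the barrier, counted from the minimum at the reactant end of the path, by 2.3 kcal/mol. Two levels built on a third functional remain. On the first of them, in electronic energy in the gas phase, the change from B3LYP-D3(BJ)/def2-SVP to ωB97X-D/6-311+G(d,p)//B3LYP-D3(BJ)/def2-SVP moves the barrier, counted from the minimum at the reactant end of the path, by 0.6 kcal/mol: the two values count as about the same. On the second, in electronic energy in the gas phase, the change from B3LYP-D3(BJ)/def2-SVP to ωB97X-D/def2-SVP//B3LYP-D3(BJ)/def2-SVP lowers the barrier, counted from the minimum at the reactant end of the path, by 2.5 kcal/mol.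

Now for the heights themselves, taken in that same order behind the geometry's own level. With the saddle point and the minima on both sides kept as optimised at B3LYP-D3(BJ)/def2-SVP, the barrier in electronic energy above the minimum at the reactant end of the path in the gas phase comes to 31.8 kcal/mol at B3LYP-D3(BJ)/def2-SVP, 32.7 kcal/mol at B3LYP/def2-SVP, 33.2 kcal/mol at B3LYP-D3(BJ)/6-31G(d), 29.5 kcal/mol at PBE0-D3(BJ)/def2-TZVP, 31.2 kcal/mol at ωB97X-D/6-311+G(d,p) and 29.3 kcal/mol at ωB97X-D/def2-SVP.

One quantity is left, the energy between the two ends of the path. How does the product end stand against the reactant end at each level? The step comes with a 2.6 kcal/mol reaction energy between the minima at the two ends of the path, in electronic energy at B3LYP-D3(BJ)/def2-SVP in the gas phase. Beside it stands a 4.2 kcal/mol reaction energy between the minima at the two ends of the path, in electronic energy at B3LYP/def2-SVP//B3LYP-D3(BJ)/def2-SVP in the gas phase. Next comes a 2.8 kcal/mol reaction energy between the minima at the two ends of the path, in electronic energy at B3LYP-D3(BJ)/6-31G(d)//B3LYP-D3(BJ)/def2-SVP in the gas phase. Then comes a 3.4 kcal/mol reaction energy between the minima at the two ends of the path, in electronic energy at PBE0-D3(BJ)/def2-TZVP//B3LYP-D3(BJ)/def2-SVP in the gas phase. Next stands a 2.3 kcal/mol reaction energy between the minima at the two ends of the path, in electronic energy at ωB97X-D/6-311+G(d,p)//B3LYP-D3(BJ)/def2-SVP in the gas phase, and last comes a 2.2 kcal/mol reaction energy between the minima at the two ends of the path, in electronic energy at ωB97X-D/def2-SVP//B3LYP-D3(BJ)/def2-SVP in the gas phase.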